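`n1cc[c:11]([cH:1]c1)-[c:10]1[c:4](-[c:5]2[c:2](cc(c[cH:8]2)F)[F:7])[nH:3]c(c1)-c1ccccc1`

A: The bond C4-C5 is the part that turns, joining a pyrrole carbon to a carbon of the difluorophenyl ring. The molecule is drawn here. `n1cc[c:11]([cH:1]c1)-[c:10]1[c:4](-[c:5]2[c:2](cc(c[cH:8]2)F)[F:7])[nH:3]c(c1)-c1ccccc1`

B: What kind of motion is that?

A: The motion is a biaryl-type turn through the plane.

B: Which atoms guard that bond, and which meet on the way through?

A: Of the four atoms beside the axis, N3 bears a hydrogen, C10 bears an aryl ring, C8 bears a hydrogen and C2 bears a fluorine. Going through the plane brings C10 past C8 and N3 past C2. The pyrrole also carries a phenyl ring on the carbon beside N3. The pyridyl ring joins through C11, with its nitrogen opposite that carbon, and the second fluorine sits opposite C5.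

B: Where do the figures come from?

A: Behind both energies and geometries stands OrbMol v2, a neural network potential.

B: The forecaster, given only the drawing and the motion, reasoned that this passage paired small partners as far as possible, with F7 beside the polarised H3 for a mild electrostatic attraction. H8 heading towards the pyridyl ring looked like the main cost. The forecaster then judged that the wide outer angles of the pyrrole splayed the substituents apart, and that the pyridyl ring could turn nearly face-on, letting H8 meet its ipso carbon C11 instead of edge hydrogens such as the one on C1. Some in-plane bending seemed likely to relieve the rest, while improved conjugation between the electron-rich pyrrole and the phenyl ring offset part of the strain. The barrier therefore looked modest to the forecaster, and much lower than through the opposite flat form, where F7 would meet the pyridyl ring. For the start, the forecaster pictured a compromise twist with F7 staying on the side of N3 and H3, and the pyridyl ring strongly twisted and gearing slightly during the turn.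

A: What did the calculation give for the energy?

B: Energies are gas-phase electronic energy, measured from the first minimum. The turn meets a 2.6 kcal/mol barrier. The barrier comes from one initial conformer. The guess for the barrier, 3.2 kcal/mol, ended up 0.6 kcal/mol too high.

A: How do the two ends of the path compare?

B: The end minus the start is 0.2 kcal/mol, too little to call one the lower.

A: And the twist along the way?

B: At the transition state the twist about C4-C5 comes to 1°; it is about 40° in the first minimum and about 40° in the second minimum. The guess of 44° for the twist at the start was about 4° too wide. The dihedral angle C10-C4-C5-C2 is -178° in the transition state.

A: What do the two edges of the ring pair meet at the top of the path?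

B: On the edge where C10 faces C8, the closest contact at the transition state is C11···H8 at 2.38 Å. Where N3 passes C2, H3···F7 closes to 1.98 Å at the transition state.

A: What holds still in the frame, and what moves along with the turn?

B: C4-C5 is 1.47 Å at all three points, and the angle C4-C5-C8 stays at 121° throughout. C10-C11 turns as well on the way.

A: What reference lies behind those energies?

B: The potential imitates ωB97M-V/def2-TZVPD.

A: And the opposite passage from the forecast, with F7 meeting the pyridyl ring?

B: A second flat form, C10 beside C2, was left out.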